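`COC(=O)[C:9]1=[C:6](OC(C)=O)[C@H:4]2O[C@@H:7]1[CH:1]=[CH:2]2`

Two bonds have to break here, C4-C6 and C7-C9, and the reaction as drawn is `COC(=O)[C:9]1=[C:6](OC(C)=O)[C@H:4]2O[C@@H:7]1[CH:1]=[CH:2]2>>COC(=O)[C:9]#[C:6]OC(C)=O.o1[cH:4][cH:2][cH:1][cH:7]1`. C4 and C7 are the two carbons that carry the bridging oxygen, and that oxygen stays on both of them from start to finish. C6 holds the acetate oxygen and C9 holds the ester group, and these two carbons leave as one molecule. In the drawing, C2-C1 drops to a single bond, C4-C2 rises to a double bond and C1-C7 rises to a double bond, which gives the five-membered ring of the furan. C9-C6 ends up as the triple bond of the alkyne.

The step drawn here, read from left to right, is a retro-Diels-Alder loss of an alkyne from a 7-oxanorbornadiene to a furan.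

A chemist looking at this wants to know what it costs to pull the alkyne off the ring. How high is the saddle point between the bicyclic reactant and the two fragments? Does that height change when vibrations, heat and the standard state come into the count? And where does the step end, measured from where it starts?

For the numbers, the level is ωB97M-V/def2-TZVP//B3LYP-D3(BJ)/def2-SVP in the gas phase and the energies are given in electronic energy, unless something else is named; a barrier is counted from the reactant at its lowest located minimum. Reaching the saddle point from the bicyclic reactant takes a barrier of 49.8 kcal/mol in electronic energy above the reactant at its lowest located minimum at ωB97M-V/def2-TZVP//B3LYP-D3(BJ)/def2-SVP in the gas phase.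

The same saddle point can be quoted in several ways, all of them correct, and the count now goes through them one kind of energy at a time. With the zero-point vibrations included, the step shows a barrier of 47.0 kcal/mol in electronic energy with zero-point energy above the reactant at its lowest located minimum at ωB97M-V/def2-TZVP//B3LYP-D3(BJ)/def2-SVP in the gas phase. Enthalpy is the next kind, and here the calculation has a barrier of 47.8 kcal/mol in enthalpy above the reactant at its lowest located minimum at ωB97M-V/def2-TZVP//B3LYP-D3(BJ)/def2-SVP in the gas phase. Free energy comes after that, with every vibration treated as harmonic, and the saddle point now carries a barrier of 45.0 kcal/mol in free energy (harmonic, 1 atm) above the reactant at its lowest located minimum at ωB97M-V/def2-TZVP//B3LYP-D3(BJ)/def2-SVP in the gas phase. Seen as a shift from the starting figure, going from electronic energy to free energy (harmonic, 1 atm) at B3LYP-D3(BJ)/def2-SVP in the gas phase lowers the barrier, counted from the reactant at its lowest located minimum, by 4.8 kcal/mol.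

The soft vibrations can be handled another way. The treatment of low modes after Grimme gives each vibration an entropy between that of a harmonic oscillator and that of a free rotor, closer to the rotor the softer the vibration, and it keeps zero-point energy and enthalpy harmonic. With that treatment the step shows a barrier of 45.9 kcal/mol in free energy (low modes after Grimme, 1 atm) above the reactant at its lowest located minimum at ωB97M-V/def2-TZVP//B3LYP-D3(BJ)/def2-SVP in the gas phase.

Last comes the standard state. The harmonic treatment then gives a barrier of 45.0 kcal/mol in free energy (harmonic, 1 M) above the reactant at its lowest located minimum at ωB97M-V/def2-TZVP//B3LYP-D3(BJ)/def2-SVP in the gas phase. The treatment of low modes gives a barrier of 45.9 kcal/mol in free energy (low modes after Grimme, 1 M) above the reactant at its lowest located minimum at ωB97M-V/def2-TZVP//B3LYP-D3(BJ)/def2-SVP in the gas phase.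

That leaves the far side of the saddle point, with the furan and the alkyne apart. The path shows a reaction energy in electronic energy between the minima at the two ends of the path at B3LYP-D3(BJ)/def2-SVP in the gas phase that comes to 18.5 kcal/mol. The step has a reaction energy in electronic energy between the minima at the two ends of the path at ωB97M-V/def2-TZVP//B3LYP-D3(BJ)/def2-SVP in the gas phase that comes to 23.2 kcal/mol.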